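`CC[C:5](=[CH2:2])[CH:8]=[O:6].C1[CH:9]=[CH:1]1`

Both reactions start from the three-membered ring `C1[CH:9]=[CH:1]1` and from a chain of four atoms, C2, C5, C8 and O6, with a double bond at each end. Which bonds change can be read straight from the structures. In both reactions C2-C9 forms and O6-C1 forms, and a six-membered ring closes onto the three-membered one. In both, C5-C8 rises to a double bond, while C2-C5, C8-O6 and C9-C1 each drop to a single bond. In the calculation the transition state of each member is exo, and its reacting atoms form a ring of six atoms.

One thing differs: the group on C5. The ethyl member carries an ethyl group there, `CC[C:5](=[CH2:2])[CH:8]=[O:6]`, and the fluoro member carries a fluorine, `F[C:5](=[CH2:2])[CH:8]=[O:6]`. C5 forms no new bond to the ring partner. It stands next to C2, which does, and its own bonds to C2 and C8 are among those that change order.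

What has to be known, then? Does a swap at this position touch the barrier at all, and in which direction? Does it reach the two forming bonds? Where does each reaction end?

The barrier needs a number, and a number needs a convention: energies are given in electronic energy at ωB97M-V/def2-TZVP//B3LYP-D3(BJ)/def2-SVP in the gas phase, unless something else is named, and a barrier is counted from the separated molecules. For the barrier itself, from the ethyl member to the fluoro member the barrier in electronic energy above the separated molecules at ωB97M-V/def2-TZVP//B3LYP-D3(BJ)/def2-SVP in the gas phase goes down by 1.7 kcal/mol, from 18.8 kcal/mol to 17.1 kcal/mol.

A sceptic now asks what the two transition states look like. C2 stands beside the changed position. The bond to inspect is C2-C9, and then O6-C1, at the other end of the chain. How long is each one at the saddle point, and how far has each come? For the second of these questions a definition is needed: bond orders are Wiberg bond orders in the IAO basis, at B3LYP-D3(BJ)/def2-SVP. Setting the two structures side by side, the two members are about the same in the C2-C9 distance, the O6-C1 distance, the share of its change in bond order that C2-C9 has made and the share of its change in bond order that O6-C1 has made, all at the transition state. As for the place of the saddle point along the path, the transition state is early in both members.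

Where does each step end? The reaction energy in electronic energy between the separate, relaxed molecules of the two sides at ωB97M-V/def2-TZVP//B3LYP-D3(BJ)/def2-SVP in the gas phase for the ethyl member, -53.3 kcal/mol, is higher than that for the fluoro member, -54.4 kcal/mol.

One doubt remains. Does the direction of the barrier difference hang on the method? With the method used for the geometries, the barrier in electronic energy above the separated molecules at B3LYP-D3(BJ)/def2-SVP in the gas phase for the ethyl member, 12.0 kcal/mol, is higher than that for the fluoro member, 10.1 kcal/mol.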